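As drawn, both reactions start from the same nitrone `C=CC[N+:4](=[CH2:9])[O-:2]`, in which N4 carries O2, the methylene carbon C9 and an allyl group. N4 bears the positive formal charge and O2 the negative one. The partner is a monosubstituted alkene: `[CH2:6]=[CH:8][N+](=O)[O-]` in the nitro member and `[CH2:6]=[CH:8]C1CC1` in the cyclopropyl member. Its double bond joins the terminal carbon C6 to C8, and C8 carries the group that varies. Two bonds form, C9-C6 and O2-C8, and the reacting atoms make up a ring of five atoms in an endo transition state. Written with labels, the nitro member's step is `C=CC[N+:4](=[CH2:9])[O-:2].O=[N+]([O-])[CH:8]=[CH2:6]>>C=CC[N:4]1[CH2:9][CH2:6][C@@H:8]([N+](=O)[O-])[O:2]1`. The change therefore sits directly on an atom that gains a bond, and C6 is its neighbour.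

From the structures alone the forecaster reasoned that the nitrone would be the partner that supplies electron density. The barrier should then depend chiefly on how well the alkene accepts that density. A cyclopropyl ring on C8 was thought to act as a mild donor much like an alkyl group. It would leave the alkene's acceptor level nearly unchanged and would give the charge at C8 little stabilisation. A nitro group on C8 should pull the alkene's empty orbital down sharply and should enlarge its coefficient at C6. The forecaster concluded that the nitro member would have the lower barrier by a clear margin.

Unless something else is named, an energy here is an electronic energy at ωB97M-V/def2-TZVP on geometries from B3LYP-D3(BJ)/def2-SVP in the gas phase, and a barrier is counted from the separated molecules. The blind forecast that the nitro member would have the lower barrier holds: the barrier in electronic energy above the separated molecules at ωB97M-V/def2-TZVP//B3LYP-D3(BJ)/def2-SVP in the gas phase for the cyclopropyl member, 12.8 kcal/mol, is higher than that for the nitro member, 6.1 kcal/mol. On the size of the gap, the blind forecast of 6.0 kcal/mol for the gap by which the nitro member would lie below the other, both barriers taken in electronic energy above the separated molecules at ωB97M-V/def2-TZVP//B3LYP-D3(BJ)/def2-SVP in the gas phase, came out 0.7 kcal/mol too small, which counts as a hit. In the calculation, the barrier in electronic energy above the separated molecules at ωB97M-V/def2-TZVP//B3LYP-D3(BJ)/def2-SVP in the gas phase of the nitro member lies 6.7 kcal/mol below that of the cyclopropyl member. For comparison, the barrier in electronic energy above the separated molecules at B3LYP-D3(BJ)/def2-SVP in the gas phase for the nitro member, -1.2 kcal/mol, is lower than that for the cyclopropyl member, 7.4 kcal/mol.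

The bond orders are of Wiberg's kind, in the IAO basis and the charges are IAO charges, at B3LYP-D3(BJ)/def2-SVP. The bond that forms at the carbon carrying the group is O2-C8. The share of its change in bond order that O2-C8 has made at the transition state of the cyclopropyl member, 33%, is larger than that at the transition state of the nitro member, 25%. Within the nitro member, at the transition state of the nitro member, O2-C8 is less advanced than C9-C6. Turning to C9-C6, the two members are about the same in the share of its change in bond order that C9-C6 has made, the charge on C9 and the charge on C8, all at the transition state. The transition state is early in both members. Where the step ends, the reaction energy in electronic energy between the separate, relaxed molecules of the two sides at ωB97M-V/def2-TZVP//B3LYP-D3(BJ)/def2-SVP in the gas phase for the nitro member, -39.7 kcal/mol, is lower than that for the cyclopropyl member, -35.7 kcal/mol.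

Two reacting atoms remain. At C6, the charge on C6 at the transition state of the cyclopropyl member, -0.33 e, is more negative than that at the transition state of the nitro member, -0.29 e. On O2 itself, the charge on O2 at the transition state of the cyclopropyl member, -0.46 e, is more negative than that at the transition state of the nitro member, -0.39 e. Does the charge on O2 go along with the barrier in this pair?

In this pair the lower barrier in electronic energy above the separated molecules at ωB97M-V/def2-TZVP//B3LYP-D3(BJ)/def2-SVP in the gas phase goes with the less negative charge on O2 at the transition state.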